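Study note, drawing only: `[N-:6]=[N+:4]=[O:3].COC(=O)[C:1](CO)=[CH2:5]>>COC(=O)[C@@:1]1(CO)[O:3][N:4]=[N:6][CH2:5]1`. On the alkene, C1 carries two groups, the methyl ester and the hydroxymethyl group, while C5 is a bare methylene end with only its two hydrogens. The double bond C1-C5 joins these two carbons, so one alkene carbon is substituted twice and the other has no substituent at all. The other molecule is nitrous oxide, a chain of three atoms: O3 at one end, N4 in the middle with the formal positive charge, and N6 at the far end with the formal negative charge. The two ends of this chain add across the alkene. O3-C1 forms at the substituted carbon and, in the same step, N6-C5 forms at the methylene end. C1-C5 drops to a single bond, and O3-N4 drops to a single bond. The product holds a new ring of five atoms, with oxygen and two nitrogens in it. C1 now bears O3 and is a stereocentre, and C5 now bears N6.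

The numbers of 32 reactions of our own computing, each, as drawn, a 1,3-dipolar cycloaddition of nitrous oxide to an alkene, stand together on a card (a summary in numbers, counted over reactions of one class) of this reaction's class; without exception they pair nitrous oxide with N-allylmaleimide, or a monosubstituted or 1,1-disubstituted alkene; of each the card counts the path that bonds the substituted carbon of the alkene to the oxygen end of the dipole. The setting: electronic energy, ωB97M-V/def2-TZVP//B3LYP-D3(BJ)/def2-SVP, the gas phase; a barrier is measured from the separated molecules. With 27.8 kcal/mol as their median, eight of ten of the card's barriers fall between 27.0 kcal/mol and 28.4 kcal/mol. The card checks itself: one member is left out and estimated by the median of the rest, and so each in turn; the mean miss is 0.6 kcal/mol, and for 97% of the members the estimate comes within two kcal/mol. Without this reaction in the count the card's median, its estimate, is 27.8 kcal/mol. The calculation on this reaction itself puts the barrier at 27.9 kcal/mol. Held against the range that eight in ten of the card's barriers fill, this barrier lies inside it. The estimate missed by 0.1 kcal/mol, too low; that is smaller than the card's mean error of 0.6 kcal/mol. At the saddle point, O3-C1 measures 2.11 Å to 2.23 Å in eight of ten of the card's reactions, 2.12 Å by the card's estimate and 2.13 Å in the calculation; N6-C5 measures 1.91 Å to 2.01 Å in eight of ten of the card's reactions, 1.97 Å by the card's estimate and 1.93 Å in the calculation.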